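In `Br[c:9]1o[cH:8][cH:4][cH:1]1` a five-membered ring holds one oxygen atom, flanked by C9 and C8. C9 bears the bromine atom; C8, C4 and C1 each bear a hydrogen atom. In `N#C[C:2]#[CH:7]` the triple bond C2-C7 has the cyano group on C2 and a hydrogen atom on C7. The product `N#C[C:2]1=[CH:7][C@H:8]2O[C@:9]1(Br)[CH:1]=[CH:4]2` shows which bonds must change. C9-C2 forms and C8-C7 forms, so the carbon with bromine is joined to the carbon with the cyano group. C2-C7 drops to a double bond, C9-C1 and C4-C8 each drop to a single bond, and C1-C4 rises to a double bond. The oxygen atom stays bonded to C9 and C8 and becomes a bridge in the bicyclic product. At the saddle point the reacting atoms form a ring of six atoms. The saddle point and the minima on both sides were optimised at B3LYP-D3(BJ)/def2-SVP; every other level named below is a single point on those structures. How high is the barrier at the level of the optimisation, and what does each of the other levels give for it? By which amount does each differ from the first?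

As to the convention, what follows is electronic energy at B3LYP-D3(BJ)/def2-SVP in the gas phase wherever nothing else is named, with each barrier counted from the separated molecules. The optimisation itself yields a barrier of 16.8 kcal/mol in electronic energy above the separated molecules at B3LYP-D3(BJ)/def2-SVP in the gas phase. The second basis set with the same method gives a barrier of 15.3 kcal/mol in electronic energy above the separated molecules at B3LYP-D3(BJ)/6-31G(d)//B3LYP-D3(BJ)/def2-SVP in the gas phase. Next stands a barrier of 19.6 kcal/mol in electronic energy above the separated molecules at M06-2X/6-31G(d)//B3LYP-D3(BJ)/def2-SVP in the gas phase. Then comes a barrier of 13.7 kcal/mol in electronic energy above the separated molecules at PBE0-D3(BJ)/def2-SVP//B3LYP-D3(BJ)/def2-SVP in the gas phase. With the triple-zeta basis set the calculation finds a barrier of 15.4 kcal/mol in electronic energy above the separated molecules at PBE0-D3(BJ)/def2-TZVP//B3LYP-D3(BJ)/def2-SVP in the gas phase. The remaining single point has a barrier of 22.3 kcal/mol in electronic energy above the separated molecules at ωB97M-V/def2-TZVP//B3LYP-D3(BJ)/def2-SVP in the gas phase.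

The reaction energies come in the same order, beginning with a reaction energy of -15.1 kcal/mol in electronic energy between the separate, relaxed molecules of the two sides at B3LYP-D3(BJ)/def2-SVP in the gas phase. The single points supply a reaction energy of -18.1 kcal/mol in electronic energy between the separate, relaxed molecules of the two sides at B3LYP-D3(BJ)/6-31G(d)//B3LYP-D3(BJ)/def2-SVP in the gas phase and a reaction energy of -19.3 kcal/mol in electronic energy between the separate, relaxed molecules of the two sides at M06-2X/6-31G(d)//B3LYP-D3(BJ)/def2-SVP in the gas phase. They are joined by a reaction energy of -24.0 kcal/mol in electronic energy between the separate, relaxed molecules of the two sides at PBE0-D3(BJ)/def2-SVP//B3LYP-D3(BJ)/def2-SVP in the gas phase and a reaction energy of -21.3 kcal/mol in electronic energy between the separate, relaxed molecules of the two sides at PBE0-D3(BJ)/def2-TZVP//B3LYP-D3(BJ)/def2-SVP in the gas phase. The series closes with a reaction energy of -19.1 kcal/mol in electronic energy between the separate, relaxed molecules of the two sides at ωB97M-V/def2-TZVP//B3LYP-D3(BJ)/def2-SVP in the gas phase.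

Now the shifts of the barrier. In electronic energy in the gas phase, the change from B3LYP-D3(BJ)/def2-SVP to B3LYP-D3(BJ)/6-31G(d)//B3LYP-D3(BJ)/def2-SVP lowers the barrier, counted from the separated molecules, by 1.5 kcal/mol. In electronic energy in the gas phase, the change from B3LYP-D3(BJ)/def2-SVP to M06-2X/6-31G(d)//B3LYP-D3(BJ)/def2-SVP raises the barrier, counted from the separated molecules, by 2.8 kcal/mol. In electronic energy in the gas phase, the change from B3LYP-D3(BJ)/def2-SVP to PBE0-D3(BJ)/def2-SVP//B3LYP-D3(BJ)/def2-SVP lowers the barrier, counted from the separated molecules, by 3.1 kcal/mol. In electronic energy in the gas phase, the change from B3LYP-D3(BJ)/def2-SVP to PBE0-D3(BJ)/def2-TZVP//B3LYP-D3(BJ)/def2-SVP lowers the barrier, counted from the separated molecules, by 1.4 kcal/mol. In electronic energy in the gas phase, the change from B3LYP-D3(BJ)/def2-SVP to ωB97M-V/def2-TZVP//B3LYP-D3(BJ)/def2-SVP raises the barrier, counted from the separated molecules, by 5.5 kcal/mol.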